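`C[S@:9](=[O:6])[C:4](C)(C)[CH2:7]CC(=O)C(F)(F)F`

Look for three bonds in this reaction, the one to be made, H7-O6, and the two to be broken, H7-C7 and C4-S9: `C[S@:9](=[O:6])[C:4](C)(C)[CH2:7]CC(=O)C(F)(F)F>>C[S:9][OH:6].C[C:4](C)=[CH:7]CC(=O)C(F)(F)F`. The step drawn here, read from left to right, is a sulfoxide syn elimination. What is the starting molecule? It is a single open-chain sulfoxide. S9 bears a methyl group, the double-bonded O6, and C4. What sits at C4? Two methyl groups stand there beside S9 and C7, so C4 carries no hydrogen. C7 is a methylene carbon: it bears H7, one further hydrogen, C4, and a second methylene group, which leads to a ketone carbonyl capped by a trifluoromethyl group. Where does H7 end up? It passes from C7 to O6 within the one molecule, and in the same step C4-S9 is lost. Two molecules come out. One is a small sulfenic acid, in which S9 holds the methyl group and a single bond to O6, and O6 bears the former H7. The other is an alkene, in which C7-C4 rises to a double bond. On geometries from B3LYP-D3(BJ)/def2-SVP throughout: electronic energies in the gas phase, with barriers from the reactant at its lowest located minimum. 19.3 kcal/mol at B3LYP/def2-SVP, 21.5 kcal/mol at B3LYP-D3(BJ)/def2-SVP: this step's barrier moves by +2.2 kcal/mol between the two. The median move among 121 steps of its class computed alike is +1.0 kcal/mol; between +0.1 kcal/mol and +2.1 kcal/mol fall eight of ten moves: this step lies over the upper end of that span. A median move of +1.0 kcal/mol is less than the scatter around it: the allowance counts for more than the median; on a next step computed alike the B3LYP/def2-SVP barrier and the class's median together estimate the barrier that B3LYP-D3(BJ)/def2-SVP would give, allowance 1.1 kcal/mol: among the steps counted the allowance covered eight of ten or more. Before anything is added, this step's two barriers stand 2.2 kcal/mol apart; after the median is added the sum, 20.3 kcal/mol, stands 1.2 kcal/mol away, outside the allowance. This step is one of the 121 steps counted. On the same geometries the more reliable ωB97M-V/def2-TZVP gives this step a barrier of 31.4 kcal/mol.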